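Take the bonds that have to change in `O=[c:9]1[o:1][c:3](C2CC2)[n:8][s:4]1>>O=[C:9]=[O:1].C1CC1[C:3]#[N+:8][S-:4]`: C3-O1 breaks, S4-C9 breaks, C9-O1 rises to a double bond, and C3-N8 ends as the triple bond of the second product. As drawn, from left to right, this step is a loss of carbon dioxide from a 1,3,4-oxathiazol-2-one to a nitrile sulfide.

What is the molecule you start from? It is `O=[c:9]1[o:1][c:3](C2CC2)[n:8][s:4]1`, a five-membered ring. Walk round it and you meet C9, O1, C3, N8 and S4, and then C9 again. The ring therefore holds two carbons and three different heteroatoms: an oxygen, a nitrogen and a sulfur.

What does each of these atoms bear? C9 is a carbonyl carbon: it carries an oxygen outside the ring, and its ring neighbours are O1 on one side and S4 on the other. C3 carries a cyclopropyl group, a three-membered carbon ring, and its ring neighbours are O1 and N8. N8 and S4 carry no substituent, and the nitrogen-sulfur bond between them stands on both sides of the reaction. The carbonyl oxygen and the cyclopropyl group are all that the ring bears.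

Now cut the two breaking bonds. What falls out? The ring opens at two places and gives two fragments. One fragment holds C9, O1 and the carbonyl oxygen. That is `O=[C:9]=[O:1]`, with C9 bonded to both oxygens by double bonds. The other fragment holds C3, N8 and S4 as a chain, and the cyclopropyl group is still on C3. That is `[S-:4][N+:8]#[C:3]C1CC1`, drawn with a positive formal charge on N8 and a negative formal charge on S4, neutral as a whole.

Look at each atom again. C3 gives up O1 and keeps N8 and the cyclopropyl group as its neighbours. S4 gives up C9 and keeps N8 as its one neighbour. C9 gives up S4 and keeps its two oxygens. The three carbons of the cyclopropyl group stay out of the list of changing bonds. One molecule goes in, and two come out.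

How far a bond has come means the share that it has made of its change in Wiberg bond order between the path's two ends; energies are electronic, at B3LYP-D3(BJ)/def2-SVP, in the gas phase, counted from the minimum at the reactant end of the path. The barrier comes to 33.5 kcal/mol, the reaction energy to +8.9 kcal/mol. The saddle point has C3-O1 at 2.04 Å (bond order 0.26) and S4-C9 at 2.17 Å (bond order 0.54). On the mean the two breaking bonds have come 62% of their way at the saddle point; the 44 steps of its class computed alike show a median of 62%, eight of ten between 61% and 63%: this step lies at that median. Halved at the median of their reaction energies, +8.6 kcal/mol, these steps show a median of 62% at the saddle points of the less uphill half and of 62% in the other half: within a point of each other: in this class the two halves do not part; this step is of the more uphill half. Three classes computed alike, in the order of their median reaction energies, each with that median and with the median of how far the bonds have come at its saddle points: a 1,3-dipolar cycloaddition of a nitrile ylide to an alkyne, 46 steps: -91.5 kcal/mol, 16%; a [2+2] cycloaddition of a ketene with a carbonyl compound to a beta-lactone, 342 steps: -30.7 kcal/mol, 34%; this step's class, 44 steps: +8.6 kcal/mol, 62%. In 100 of every 100 steps of this step's class the bond that stands in C3-O1's place is further along at the saddle point than the one in S4-C9's, in 0 the other way round; in 0 the two are level or no call can be made; in this step C3-O1 is the further along. A next step of this step's class has one point to allow for around the class's median: eight of ten or more of its steps keep within that.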